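As drawn in `CC(C)O[C@@H:2]([O:7][CH:4]=[CH2:8])[CH:5]=[CH2:9]>>CC(C)O/[CH:2]=[CH:5]/[CH2:9][CH2:8][CH:4]=[O:7]`, the reactant carries four groups on the stereocentre C2: a hydrogen, an isopropoxy group, a vinyl group made of C5 and C9, and O7, which links C2 to a second vinyl group made of C4 and C8. As drawn, from left to right, this step is a Claisen-type [3,3]-sigmatropic rearrangement of an allyl vinyl or allyl aryl ether, sulfide or amine. The reacting atoms run in an open chain from C9 through C5, C2, O7 and C4 to C8, with a double bond at each end, and C8 and C9 are terminal methylene carbons. In the step, C8-C9 forms and O7-C2 breaks. C4-O7 rises to a double bond, as does C2-C5, while C8-C4 and C5-C9 each drop to a single bond. The product has an aldehyde at C4 and an enol ether at C2, whose double bond to C5 is drawn E; C8 and C9 are now methylene groups in the chain between C5 and C4. In the calculation, the six reacting atoms form a ring at the saddle point, lying roughly as in the boat form of cyclohexane. One level throughout, B3LYP-D3(BJ)/def2-SVP, gas phase, geometries and harmonic frequencies included; in this class one molecule passes through the saddle point; each barrier is taken from the reactant at its lowest located minimum. The zero-point energy is the vibrational energy left at absolute zero; the saddle point's share less the starting point's is added to the electronic barrier. This step's barrier is 23.5 kcal/mol in electronic energy and 22.1 kcal/mol with zero-point energy: a correction of -1.4 kcal/mol. Four in five of 2,211 counted steps of the class show a correction from -1.8 kcal/mol to -0.9 kcal/mol, median -1.4 kcal/mol; this step's correction lies inside that range. With 1.4 kcal/mol taken off, the electronic barrier met the barrier with zero-point energy within 0.5 kcal/mol in at least four of five counted steps; the same serves for a further step of the class. 23.5 kcal/mol less 1.4 kcal/mol leaves 22.1 kcal/mol; computed: 22.1 kcal/mol; the gap, 0.0 kcal/mol, lies inside the margin.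

How often such an estimate holds was counted on some computed cases of the class; for further cases it may hold less often.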